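Let us start at the reactant end of the path, with every bond still as drawn. On the board we have `O[C:5]([O:3][C:6]#[N:1])=[CH2:8]`. C5 carries a hydroxyl group, a double bond to the methylene carbon C8, and the oxygen O3. O3 in turn holds the cyano group through C6, and C6 is triply bonded to N1. The nitrogen is the open end of that chain.

Now the product, `O[C:5](=[O:3])[CH2:8][N+:1]#[C-:6]`. The nitrogen N1 is attached to C8, the carbon C6 is terminal and carries the formal negative charge, and N1 carries the formal positive one. O3 is the carbonyl oxygen of a carboxylic acid. We read the changes directly off the two drawings. C8-N1 forms. O3-C6 breaks. C5-O3 rises to a double bond. C5-C8 drops to a single bond. The cyano group leaves the oxygen by its carbon and arrives at the methylene carbon by its nitrogen.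

What is open, then? Do the new bond and the breaking bond change together or one after the other? Where on the path does the transition state lie? How high is the climb?

We need two conventions on the board. For the bonding, the charges are IAO charges and the bond orders are of Wiberg's kind, in the IAO basis. For the energies, what follows is electronic energy at B3LYP-D3(BJ)/def2-SVP in the gas phase wherever nothing else is named, with each barrier counted from the minimum at the reactant end of the path.

We walk along the path and watch two distances, the one from C8 to N1 and the one from O3 to C6. At our chosen stop on the way up, 25% into the stretch of the path in which the bonds change, the electronic energy at B3LYP-D3(BJ)/def2-SVP in the gas phase stands at 55.6 kcal/mol above the minimum at the reactant end of the path; C8-N1 is 1.96 Å long (bond order 0.48), O3-C6 is 1.40 Å long (0.98).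

Where is the saddle point relative to that stop? In the calculation, the transition state lies at 29% of the stretch of the path in which the bonds change. By the bonding measure, judged by how far the bond changes have come, the transition state is early.

How high is the top itself? The path's own level yields a 56.0 kcal/mol barrier in electronic energy above the minimum at the reactant end of the path at B3LYP-D3(BJ)/def2-SVP in the gas phase. A single-point energy on the same geometries comes out as a 57.0 kcal/mol barrier in electronic energy above the minimum at the reactant end of the path at ωB97M-V/def2-TZVP//B3LYP-D3(BJ)/def2-SVP in the gas phase.

Now the question of sequence for the two bonds. As computed, along the path C8-N1 changes before O3-C6. We can pin each one to its own mark: C8-N1 reaches half of its change at 27% of the stretch of the path in which the bonds change, and O3-C6 reaches half of its change at 58% of that stretch.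

What remains is the product end. There we look at the same two distances again, and at where the energy stands relative to our starting minimum. Close to the end of the stretch, 98% into the stretch of the path in which the bonds change, the electronic energy at B3LYP-D3(BJ)/def2-SVP in the gas phase stands at 3.9 kcal/mol below the minimum at the reactant end of the path; C8-N1 is 1.42 Å long (bond order 1.02), O3-C6 is 2.21 Å long (0.13).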